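In `COC(=O)[C:1](C#N)=[N+:6]=[N-:5]`, C1 carries the ester group and the cyano group, and it is doubly bonded to N6, which bears a formal positive charge and is doubly bonded to N5, which bears a formal negative charge. In `COC[CH:8]=[S:3]`, C8 carries one hydrogen and the methoxymethyl group, and it is doubly bonded to S3. Written as one step, the two molecules give `COC(=O)[C:1](C#N)=[N+:6]=[N-:5].COC[CH:8]=[S:3]>>COC[C@@H:8]1[N:5]=[N:6][C@:1](C#N)(C(=O)OC)[S:3]1`. The step drawn here, read from left to right, is a 1,3-dipolar cycloaddition of a diazo compound to a thiocarbonyl group. Two bonds form, C1-S3 and N5-C8. C1-N6 drops to a single bond, and S3-C8 drops to a single bond. In the drawn product, C1 holds the ester group, the cyano group, N6 and S3, while C8 holds its hydrogen, the methoxymethyl group, N5 and S3; these atoms close a ring of five members.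

The saddle point and the minima on both sides were optimised at B3LYP-D3(BJ)/def2-SVP, and every other level here is a single point on those structures. At the saddle point, the reacting atoms form a ring of five atoms, and the carbonyl group on C1 is s-cis: its oxygen lies on the same side of its bond to C1 as the double bond C1-N6. How high is the barrier to this ring closure, and what reaction energy belongs to the step? And how far do these two numbers differ from one level to the next?

Unless something else is named, barriers are counted from the separated molecules and given in electronic energy, in the gas phase, at B3LYP-D3(BJ)/def2-SVP. For the structures as optimised, the calculation arrives at a barrier of 6.6 kcal/mol at B3LYP-D3(BJ)/def2-SVP in the gas phase, in electronic energy, above the separated molecules. The two ends of the step are separated by a -21.9 kcal/mol reaction energy at B3LYP-D3(BJ)/def2-SVP in the gas phase, in electronic energy, between the separate, relaxed molecules of the two sides.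

Two of the other levels use the basis set of the optimisation. The first of them, PBE0-D3(BJ)/def2-SVP, yields a barrier of 5.9 kcal/mol at PBE0-D3(BJ)/def2-SVP//B3LYP-D3(BJ)/def2-SVP in the gas phase, in electronic energy, above the separated molecules. Its value for the step as a whole is a -28.4 kcal/mol reaction energy at PBE0-D3(BJ)/def2-SVP//B3LYP-D3(BJ)/def2-SVP in the gas phase, in electronic energy, between the separate, relaxed molecules of the two sides. Set against B3LYP-D3(BJ)/def2-SVP, PBE0-D3(BJ)/def2-SVP//B3LYP-D3(BJ)/def2-SVP moves the barrier, counted from the separated molecules, by 0.7 kcal/mol: the two values count as about the same; both barriers are in electronic energy in the gas phase.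

The second of them, ωB97X-D/def2-SVP, yields a barrier of 12.0 kcal/mol at ωB97X-D/def2-SVP//B3LYP-D3(BJ)/def2-SVP in the gas phase, in electronic energy, above the separated molecules. For the step as a whole there is a -24.9 kcal/mol reaction energy at ωB97X-D/def2-SVP//B3LYP-D3(BJ)/def2-SVP in the gas phase, in electronic energy, between the separate, relaxed molecules of the two sides. Set against B3LYP-D3(BJ)/def2-SVP, ωB97X-D/def2-SVP//B3LYP-D3(BJ)/def2-SVP raises the barrier, counted from the separated molecules, by 5.4 kcal/mol; both barriers are in electronic energy in the gas phase.

The two remaining levels share another basis set. The single point at ωB97M-V/def2-TZVP yields a barrier of 12.5 kcal/mol at ωB97M-V/def2-TZVP//B3LYP-D3(BJ)/def2-SVP in the gas phase, in electronic energy, above the separated molecules. Between the two ends of the step it places a -25.3 kcal/mol reaction energy at ωB97M-V/def2-TZVP//B3LYP-D3(BJ)/def2-SVP in the gas phase, in electronic energy, between the separate, relaxed molecules of the two sides. Set against B3LYP-D3(BJ)/def2-SVP, ωB97M-V/def2-TZVP//B3LYP-D3(BJ)/def2-SVP raises the barrier, counted from the separated molecules, by 5.9 kcal/mol; both barriers are in electronic energy in the gas phase.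

The last level to look at is M06-2X/def2-TZVP, with a barrier of 13.9 kcal/mol at M06-2X/def2-TZVP//B3LYP-D3(BJ)/def2-SVP in the gas phase, in electronic energy, above the separated molecules. The step as a whole then comes with a -21.5 kcal/mol reaction energy at M06-2X/def2-TZVP//B3LYP-D3(BJ)/def2-SVP in the gas phase, in electronic energy, between the separate, relaxed molecules of the two sides. Set against B3LYP-D3(BJ)/def2-SVP, M06-2X/def2-TZVP//B3LYP-D3(BJ)/def2-SVP raises the barrier, counted from the separated molecules, by 7.3 kcal/mol; both barriers are in electronic energy in the gas phase.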